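Which number do I quote as the barrier of this step, when one saddle point comes with so many?

Let us begin with the structures, and then take the numbers one at a time. Here is the step as drawn: `c1ccc([C:2](=[O:4])[N-:1][N+:3]#[C:5]c2ccccn2)cc1>>c1ccc(-[c:2]2[o:4][c:5](-c3ccccn3)[n:3][n:1]2)cc1`. On the left, C2 carries a phenyl ring and a double bond to O4, and it is bonded to N1, which bears a formal negative charge. N1 is bonded to N3, which bears a formal positive charge and a triple bond to C5. C5 carries a pyridine ring, joined through the ring carbon next to the ring nitrogen.

As drawn, from left to right, this step is a ring closure of an N-acyl nitrile imine to a 1,3,4-oxadiazole.

The new bond is C5-O4, and it closes the ring. The product holds a five-membered ring of one oxygen, two nitrogens and two carbons. On the right, N1-C2 gains double-bond character, C2-O4 drops to a single bond, and C5-N3 drops from a triple to a double bond inside the ring.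

So there are three questions to ask. How high is the saddle point above the reactant? Where does that number go as the kind of energy changes? And where does the step end?

Before any number, we fix the convention: what follows is electronic energy at ωB97M-V/def2-TZVP on geometries from B3LYP-D3(BJ)/def2-SVP in the gas phase wherever nothing else is named, with each barrier counted from the reactant at its lowest located minimum. For the bare electronic energy, the calculation gives a barrier in electronic energy above the reactant at its lowest located minimum at ωB97M-V/def2-TZVP//B3LYP-D3(BJ)/def2-SVP in the gas phase that comes to 5.3 kcal/mol. With the zero-point term included, the saddle point carries a barrier in electronic energy with zero-point energy above the reactant at its lowest located minimum at ωB97M-V/def2-TZVP//B3LYP-D3(BJ)/def2-SVP in the gas phase that comes to 4.9 kcal/mol. The next entry on the ladder is a barrier in enthalpy above the reactant at its lowest located minimum at ωB97M-V/def2-TZVP//B3LYP-D3(BJ)/def2-SVP in the gas phase that comes to 4.3 kcal/mol.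

The free energy of activation is the free energy of the saddle point minus that of the reactant, both taken in one standard state. The harmonic treatment yields a barrier in free energy (harmonic, 1 atm) above the reactant at its lowest located minimum at ωB97M-V/def2-TZVP//B3LYP-D3(BJ)/def2-SVP in the gas phase that comes to 6.1 kcal/mol. Treating the low modes differently brings a barrier in free energy (low modes after Grimme, 1 atm) above the reactant at its lowest located minimum at ωB97M-V/def2-TZVP//B3LYP-D3(BJ)/def2-SVP in the gas phase that comes to 5.7 kcal/mol.

The standard state comes next on the ladder. For the harmonic treatment, the other standard state brings a barrier in free energy (harmonic, 1 M) above the reactant at its lowest located minimum at ωB97M-V/def2-TZVP//B3LYP-D3(BJ)/def2-SVP in the gas phase that comes to 6.1 kcal/mol. For the low modes, the calculation has a barrier in free energy (low modes after Grimme, 1 M) above the reactant at its lowest located minimum at ωB97M-V/def2-TZVP//B3LYP-D3(BJ)/def2-SVP in the gas phase that comes to 5.7 kcal/mol.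

All of these describe one saddle point, and each is quoted with its own name attached, which is the answer to your question.

Now to where the step leads. The path ends with a reaction energy of -38.8 kcal/mol in electronic energy between the minima at the two ends of the path at ωB97M-V/def2-TZVP//B3LYP-D3(BJ)/def2-SVP in the gas phase. The same path also carries a reaction energy of -29.8 kcal/mol in electronic energy between the minima at the two ends of the path at B3LYP-D3(BJ)/def2-SVP in the gas phase.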